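For the step `C[C@@H:2]1[CH:5]=[C:8](Br)[CH2:4][C:1](=O)[O:7]1>>C/[CH:2]=[CH:5]/[C:8](Br)=[CH2:4].O=[C:1]=[O:7]`, read from left to right, where does the transition state lie on the path, how high is it, and do the bonds change together or one after the other?

C4-C1 and C2-O7 have to break, and these are the only two bonds lost outright. No pair of atoms that stands apart in the reactant gets a new bond; what is made are three double bonds out of single ones. C4-C8 rises to a double bond. C5-C2 rises to a double bond. O7-C1 rises to a double bond. C8-C5 drops to a single bond.

The reactant `C[C@@H:2]1[CH:5]=[C:8](Br)[CH2:4][C:1](=O)[O:7]1` is a ring of six atoms. Going round it from the carbonyl carbon, the atoms run C1, O7, C2, C5, C8, C4 and back to C1. C1 carries the carbonyl oxygen outside the ring, C2 carries the methyl group, C8 carries the bromine, and C4 is the methylene of the ring. C5 and C8 share the one carbon-carbon double bond of the ring. Cutting C4-C1 and C2-O7 takes the ring apart into two fragments. C1, O7 and the carbonyl oxygen leave as carbon dioxide `O=C=O`. C2, C5, C8 and C4 stay joined as the chain of the diene `[CH2:4]=[C:8](Br)/[CH:5]=[CH:2]/C`, with the methyl group on C2 and the bromine on C8. 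

The step drawn here, read from left to right, is a retro-hetero-Diels-Alder loss of carbon dioxide from a 3,6-dihydro-2-pyranone to a diene.

Three questions stay open from the structures alone. Two different bonds are cut, a carbon-carbon bond and a carbon-oxygen bond, at two separate places in the ring. Do they break together, or one after the other? Where on the path does the transition state lie? How high is it?

Unless something else is named, an energy here is an electronic energy at B3LYP-D3(BJ)/def2-SVP in the gas phase, and a barrier is counted from the minimum at the reactant end of the path. The bond orders are of Wiberg's kind, in the IAO basis.

The two bonds to watch along the path are C4-C1, which ties the carbonyl carbon to the methylene, and C2-O7, which ties the ring oxygen to the carbon bearing the methyl group. In the calculation, 4% into the stretch of the path in which the bonds change, the electronic energy at B3LYP-D3(BJ)/def2-SVP in the gas phase stands at 14.7 kcal/mol above the minimum at the reactant end of the path; C4-C1 is 1.53 Å long (bond order 0.93), C2-O7 is 1.62 Å long (0.81).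

Now the top of the climb, and with it the question of place. The transition state comes at 53% of the stretch of the path in which the bonds change. Judged by how far the bond changes have come, the transition state is central.

Its height comes next. The calculation finds a barrier in electronic energy above the minimum at the reactant end of the path at B3LYP-D3(BJ)/def2-SVP in the gas phase that comes to 35.2 kcal/mol. Beside it stands a barrier in electronic energy above the minimum at the reactant end of the path at ωB97M-V/def2-TZVP//B3LYP-D3(BJ)/def2-SVP in the gas phase that comes to 41.0 kcal/mol.

In how many stages does the path run, and in which sequence do C4-C1 and C2-O7 go? The path runs in one stage. Along the path C4-C1 lags behind C2-O7. Each bond has its own mark on the stretch: C2-O7 is half changed at 38% of the stretch of the path in which the bonds change, and C4-C1 is half changed at 63% of that stretch.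

Beyond the transition state, C4-C1 and C2-O7 are the bonds to read again. There, 75% into the stretch of the path in which the bonds change, the electronic energy at B3LYP-D3(BJ)/def2-SVP in the gas phase stands at 29.3 kcal/mol above the minimum at the reactant end of the path; C4-C1 is 2.04 Å long (bond order 0.29), C2-O7 is 2.37 Å long (0.07).

The point at 75% of that stretch is not the path's end: its energy stands 29.0 kcal/mol above the minimum at the product end of the path. The calculation gives a reaction energy of 0.3 kcal/mol in electronic energy between the minima at the two ends of the path at B3LYP-D3(BJ)/def2-SVP in the gas phase.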